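What happens at each atom when `C[C:5]1(C)[N:4]=[N:2][C:7]2(CCC2)[S:6]1>>C[C:5](C)=[S+:6][C-:7]1CCC1.[N:4]#[N:2]` runs from left to right, and how high is its barrier?

Two bonds have to be broken, C5-N4 and N2-C7, and no bond has to be made between atoms that were apart; those two are the links that hold the nitrogen pair to the ring carbons. The step drawn here, read from left to right, is a loss of dinitrogen from a 2,5-dihydro-1,3,4-thiadiazole to a reactive thiocarbonyl ylide, which goes on to a thiirane in the Barton-Kellogg olefination.

Now take the reactant, `C[C:5]1(C)[N:4]=[N:2][C:7]2(CCC2)[S:6]1`, atom by atom. Its five-membered ring runs C5, N4, N2, C7, S6 and back to C5, with a double bond between the two nitrogens, and S6 joins C5 and C7 by single bonds. C5 carries two methyl groups. C7 is a spiro atom: it also belongs to a four-membered ring, whose three other members are methylene groups.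

The piece that leaves is `[N:4]#[N:2]`, in which N4 and N2 share a triple bond. The piece that remains is `C[C:5](C)=[S+:6][C-:7]1CCC1`, in which C5, S6 and C7 form an open chain. C5-S6 rises to a double bond, so S6 bears a formal positive charge, and C7, in the four-membered ring, bears a formal negative charge.

Gas phase, electronic energies, barriers from the reactant at its lowest located minimum; the geometries come from B3LYP-D3(BJ)/def2-SVP. Between M06-2X/def2-TZVP and ωB97M-V/def2-TZVP this step's barrier moves by +1.9 kcal/mol: from 32.9 kcal/mol to 34.8 kcal/mol. The moves of 36 steps computed alike in its class have the median +1.8 kcal/mol; between +1.2 kcal/mol and +2.5 kcal/mol fall eight of ten moves: this step lies inside that span. For a next step of this class computed alike, add the class's median to its barrier at M06-2X/def2-TZVP and allow 0.7 kcal/mol either way for the barrier at ωB97M-V/def2-TZVP: of the steps counted, eight of ten or more bear that out. With nothing added this step's barriers at M06-2X/def2-TZVP and at ωB97M-V/def2-TZVP lie 1.9 kcal/mol apart; adding the median gives 34.7 kcal/mol and leaves 0.1 kcal/mol: within the allowance. The 36 steps counted include this step.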